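On seeing `CS[C:4](=[S:3])[O:6][CH2:7][CH:8]1CCCC1`, the forecaster thought of a thermal syn elimination in which the thiocarbonyl sulfur would serve as an internal base. What can be read off the drawing before any number is asked for? S3 is double-bonded to C4, C4 carries O6, O6 is bonded to the methylene carbon C7, and C7 sits on the ring carbon C8, which bears H8. The changes are these: H8-S3 forms, H8-C8 breaks and C7-O6 breaks. The products are `CSC(=O)S` and `C=C1CCCC1`. The reacting atoms make a ring of six atoms at the saddle point.

How high should the barrier be? The forecaster reasoned that several bonds would have to stretch in concert with only limited charge separation, so that the climb should exceed that of an ionic process. It reasoned that the hydrogen on a tertiary ring carbon should be somewhat easier to remove, which would trim the barrier a little. How far should the two breaking bonds be stretched? The forecaster argued that C7 is primary and would offer little cationic stabilisation, so that the loss of oxygen should not run away from the hydrogen transfer. It expected a clearly lengthened H8-C8 alongside a C7-O6 on its way to scission. With both bonds partly broken and the new double bond only partly made, the forecaster pictured a central transition state.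

What has to be known to begin with is the geometry. In the optimised structures the hydrogen starts with H8-C8 measuring 1.10 Å at the reactant end of the path, and the saddle point has H8-C8 measuring 1.22 Å at the transition state. The forecast of 1.40 Å for H8-C8 came out 0.18 Å too long. And the bond to oxygen? The calculation finds C7-O6 measuring 1.44 Å at the reactant end of the path and then C7-O6 measuring 2.03 Å at the transition state. On this second distance, the forecast of 2.05 Å for C7-O6 came out 0.02 Å too long, which counts as a hit. The new contact to sulfur shows H8-S3 measuring 1.82 Å.

Is this a true saddle point of one motion? It carries a single imaginary frequency of 421i cm-1, and the path runs in one stage.

What does the climb cost? A convention is needed for that: energies are given in free energy (low modes after Grimme, 1 M) at ωB97X-D/def2-TZVP//B3LYP-D3(BJ)/def2-SVP in the gas phase, unless something else is named, and a barrier is counted from the minimum at the reactant end of the path. The elimination then faces a 38.1 kcal/mol barrier in free energy (low modes after Grimme, 1 M) above the minimum at the reactant end of the path at ωB97X-D/def2-TZVP//B3LYP-D3(BJ)/def2-SVP in the gas phase. The blind forecast of 36.0 kcal/mol for the barrier in free energy (low modes after Grimme, 1 M) above the minimum at the reactant end of the path at ωB97X-D/def2-TZVP//B3LYP-D3(BJ)/def2-SVP in the gas phase came out 2.1 kcal/mol too low. Across the whole step the computed balance is a -2.1 kcal/mol reaction energy in free energy (low modes after Grimme, 1 M) between the minima at the two ends of the path at ωB97X-D/def2-TZVP//B3LYP-D3(BJ)/def2-SVP in the gas phase.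

Where along the path does the saddle point lie? Lengths alone leave that open, and bond orders are the next thing to ask for; charges are IAO charges and bond orders are Wiberg bond orders in the IAO basis, at B3LYP-D3(BJ)/def2-SVP. For the oxygen side, C7-O6 stands at 61% of its change in bond order at the transition state. For the hydrogen, H8-C8 stands at 38% of its change in bond order, and H8-S3 stands at 32% of its change in bond order. The loss of oxygen thus runs further ahead of the hydrogen transfer than the forecaster expected. On average the three forming and breaking bonds stand at 43% of their change in bond order. As to the position, the blind forecast that the transition state would be central holds: this is a central transition state.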